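`O=c1o[cH:6][cH:1][c:3](-c2ccccc2)[cH:4]1.OC[C:7]#[CH:8]>>O=C1O[C@H:6]2[CH:1]=[C:3](c3ccccc3)[C@@H:4]1[CH:8]=[C:7]2CO`

`O=c1o[cH:6][cH:1][c:3](-c2ccccc2)[cH:4]1.[CH:8]#[CH:7]>>O=C1O[C@@H:6]2[CH:1]=[C:3](c3ccccc3)[C@H:4]1[CH:8]=[CH:7]2`

One class holds both reactions shown: taken from left to right as drawn, either one is a Diels-Alder reaction of a 2-pyrone with an alkyne.

Both reactions start from one and the same pyrone, whose six-membered ring carries a phenyl group on C3, and in both the partner is an alkyne with the carbon atoms C7 and C8 and a hydrogen on C8. On the left-hand side of the hydroxymethyl member, the alkyne bears a hydroxymethyl group on C7; on the left-hand side of the hydrogen member, it bears a hydrogen there. Each right-hand side is a single molecule, a bicyclic lactone with a new six-membered ring of carbon atoms, bridged by the ester group. Two bonds are new on the right-hand side, C4-C8 and C6-C7, and each joins a ring carbon of the pyrone to a carbon of the alkyne. No pair of atoms bonded on the left-hand side has lost its bond on the right-hand side. C8-C7 is a triple bond on the left and a double bond on the right. The pyrone ring, drawn with double bonds at C1-C6 and C4-C3, has these two as single bonds on the right, and C3-C1 is the double bond there. The one group that is changed stands on C7, an atom whose bonds change, and it stays on that atom on both sides. On the right-hand side, C7 is bonded to C6 and C8, and the group therefore sits next to both of these atoms.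

Reaction energies are ranked with their signs, the more negative being the lower, and not ranked at 1.0 kcal/mol or less apart; the reaction energies compared are electronic ones, for the gas phase; right-hand side less left-hand side, taken between the separate, relaxed molecules of the two sides: that is either member's reaction energy; the four numbers rest on the structures optimised at B3LYP-D3(BJ)/def2-SVP. For the reaction energy at B3LYP-D3(BJ)/def2-SVP the calculation returns -40.9 kcal/mol for the hydroxymethyl member and -39.1 kcal/mol for the hydrogen member; the two differ by 1.8 kcal/mol, with the hydroxymethyl member the lower. The reaction energies at ωB97M-V/def2-TZVP are -41.8 kcal/mol (the hydroxymethyl member) and -40.1 kcal/mol (the hydrogen member), so that the hydroxymethyl member lies 1.7 kcal/mol lower. The difference, the hydrogen member's reaction energy less the hydroxymethyl member's, is itself a reaction energy: that of a formal exchange, the hydrogen member's reaction run forwards and the hydroxymethyl member's run backwards. From B3LYP-D3(BJ)/def2-SVP to ωB97M-V/def2-TZVP, -0.9 kcal/mol is the shift of the hydroxymethyl member's reaction energy and -1.0 kcal/mol that of the hydrogen member's: the difference goes from +1.8 kcal/mol to +1.7 kcal/mol, a change of 0.1 kcal/mol. In this class, where 550 pairs of 320 reactions are counted, one reaction energy shifts by 2.0 kcal/mol and a pair's difference by 0.4 kcal/mol (median sizes); in eight pairs out of ten the difference changes by 0.9 kcal/mol at most; ranking is possible at B3LYP-D3(BJ)/def2-SVP for 430 pairs: at ωB97M-V/def2-TZVP the ranking comes out the same in 405, opposite in none, too close to call in 25; the pairs counted for the class include this pair. If a pair is a new one of this class, take the difference as it stands at B3LYP-D3(BJ)/def2-SVP and use that value at ωB97M-V/def2-TZVP: eight pairs out of ten stay within 0.9 kcal/mol; of the 430 ranked pairs the ranking survives in 405; a difference changes by 0.4 kcal/mol in the median, a reaction energy on its own shifts by 2.0 kcal/mol: at least twice as much; the accuracy of either level is not what these counts test. This pair: a change of 0.1 kcal/mol in the difference, within the 0.9 kcal/mol that covers eight pairs in ten; the hydroxymethyl member stays the lower member, at B3LYP-D3(BJ)/def2-SVP and at ωB97M-V/def2-TZVP.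

How often such an estimate holds was counted on some computed cases of the class; for further cases it may hold less often.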